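What two ring products can `CC(=O)O/[CH:4]=[CH:9]/[CH:3]=[CH:7]/C` and `N#C[C:1]#[CH:6]` give, and how do the transition states that lead to them compare?

Both paths begin from the same two molecules, the diene and the alkyne, and both join them into a six-membered ring. The diene has a chain of four carbons, C4, C9, C3 and C7, with double bonds at C9-C4 and C7-C3. C4 bears the acetoxy group and C7 bears the methyl group. The alkyne has two carbons, C1 and C6, joined by a triple bond; C1 bears the cyano group and C6 bears a hydrogen. On either path C3-C9 rises to a double bond, C7-C3 and C9-C4 each drop to a single bond, and C1-C6 goes from a triple to a double bond. On both paths the reacting atoms of the transition state form a ring of six atoms.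

The fork lies in which alkyne carbon joins which end of the diene. Path 2 is `CC(=O)O/[CH:4]=[CH:9]/[CH:3]=[CH:7]/C.N#C[C:1]#[CH:6]>>CC(=O)O[C@H:4]1[CH:9]=[CH:3][C@@H:7](C)[C:1](C#N)=[CH:6]1`. Its two new bonds are C7-C1 and C4-C6. The cyano group then stands on the ring carbon next to C7, and the product is `CC(=O)O[C@H]1C=C[C@@H](C)C(C#N)=C1`. Path 1 is `CC(=O)O/[CH:4]=[CH:9]/[CH:3]=[CH:7]/C.N#C[C:1]#[CH:6]>>CC(=O)O[C@H:4]1[CH:9]=[CH:3][C@@H:7](C)[CH:6]=[C:1]1C#N`. Its two new bonds are C7-C6 and C4-C1. Here the cyano group stands on the ring carbon next to C4, and the product is `CC(=O)O[C@H]1C=C[C@@H](C)C=C1C#N`.

Bond orders are Wiberg bond orders in the IAO basis, at B3LYP-D3(BJ)/def2-SVP. Three questions are open. How far has each new bond come at each transition state? How high is each barrier? Are the two new bonds of one path equally far along?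

Take path 2. Its saddle point has 2.63 Å for C7-C1 and 2.04 Å for C4-C6 at the transition state of path 2. In bond order, C4-C6 has made 41% of its change in bond order, and C7-C1 has made 18% of its change in bond order.

Now path 1. The optimised structure has 2.08 Å for C7-C6 and 2.60 Å for C4-C1 at the transition state of path 1. In bond order, C7-C6 has made 38% of its change in bond order, and C4-C1 has made 16% of its change in bond order.

Next come the energies, and one convention covers them: the level is ωB97M-V/def2-TZVP//B3LYP-D3(BJ)/def2-SVP in the gas phase and the energies are given in electronic energy, unless something else is named; a barrier is counted from the separated molecules. How high is each saddle point from the shared start? In the calculation, from path 1 to path 2 the barrier in electronic energy above the separated molecules at ωB97M-V/def2-TZVP//B3LYP-D3(BJ)/def2-SVP in the gas phase goes up by 2.4 kcal/mol, from 15.5 kcal/mol to 17.9 kcal/mol. Between the two, path 1 is favoured over path 2, of the paths computed.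

What sets the two transition states apart? The pairs of new bonds come into view again, one path at a time. At the transition state of path 2, C4-C6 is further along than C7-C1. Likewise, at the transition state of path 1, C4-C1 is less advanced than C7-C6. And where do the saddle points stand along their paths? Here, the transition state is early in both paths.

The two products are isomers that differ in the place of the cyano group on the ring. How do the two sides of each reaction compare in energy? For the two paths, the reaction energy in electronic energy between the separate, relaxed molecules of the two sides at ωB97M-V/def2-TZVP//B3LYP-D3(BJ)/def2-SVP in the gas phase on path 1, -65.2 kcal/mol, and that on path 2, -65.3 kcal/mol, are about the same.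

Finally, for the same two transition states, the barrier in electronic energy above the separated molecules at B3LYP-D3(BJ)/def2-SVP in the gas phase on path 2, 10.7 kcal/mol, is higher than that on path 1, 8.1 kcal/mol.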